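One new bond has to be made in `CO[C:4](=[CH2:9])[N-:6][N+:8]#[C:1]c1ccoc1>>CO[C:4]1=[N:6][N:8]=[C:1](c2ccoc2)[CH2:9]1`: C1-C9 forms, and no bond is drawn as breaking. C1 carries the furan ring. C9 is the methylene end of the double bond to C4, and C4 carries the methoxy group. C4-C9 drops to a single bond, N6-C4 rises to a double bond, and C1-N8, drawn triple on the left, stands double on the right. The formal charges on N6 and N8 are gone on the right, and the product holds a ring of five atoms: C1, N8, N6, C4 and C9.

The step drawn here, read from left to right, is a 1,5-electrocyclisation of an N-vinyl nitrile imine.

Where do the structures come from? The saddle point and the minima on both sides were optimised at B3LYP-D3(BJ)/def2-SVP in gas phase, and every other level here is a single point on those structures. That leaves two open questions. How high is the barrier to closing C1-C9, and how far does the number differ from level to level?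

Unless something else is named, an energy here is an electronic energy at B3LYP-D3(BJ)/def2-SVP in the gas phase and a barrier is counted from the reactant at its lowest located minimum. For this ring closure the calculation finds a barrier of 13.2 kcal/mol in electronic energy above the reactant at its lowest located minimum at B3LYP-D3(BJ)/def2-SVP in the gas phase.

What do the other levels give? Start with the dispersion term taken away and the basis set kept. That single point gives a barrier of 15.0 kcal/mol in electronic energy above the reactant at its lowest located minimum at B3LYP/def2-SVP//B3LYP-D3(BJ)/def2-SVP in the gas phase. Next the basis set changes as well. Now the saddle point stands at a barrier of 12.1 kcal/mol in electronic energy above the reactant at its lowest located minimum at B3LYP/6-31G(d)//B3LYP-D3(BJ)/def2-SVP in the gas phase. Then the dispersion term returns on this second basis set. The result is a barrier of 10.4 kcal/mol in electronic energy above the reactant at its lowest located minimum at B3LYP-D3(BJ)/6-31G(d)//B3LYP-D3(BJ)/def2-SVP in the gas phase. One further functional remains, with a basis set of its own. It yields a barrier of 11.1 kcal/mol in electronic energy above the reactant at its lowest located minimum at ωB97X-D/6-311+G(d,p)//B3LYP-D3(BJ)/def2-SVP in the gas phase.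

What does the step come to as a whole, from the open chain to the ring? On the optimised structures themselves the calculation has a -45.2 kcal/mol reaction energy in electronic energy between the reactant and the product, each at its lowest located minimum at B3LYP-D3(BJ)/def2-SVP in the gas phase. The two single points with the dispersion term taken away give a -43.4 kcal/mol reaction energy in electronic energy between the reactant and the product, each at its lowest located minimum at B3LYP/def2-SVP//B3LYP-D3(BJ)/def2-SVP in the gas phase and a -48.4 kcal/mol reaction energy in electronic energy between the reactant and the product, each at its lowest located minimum at B3LYP/6-31G(d)//B3LYP-D3(BJ)/def2-SVP in the gas phase. With the dispersion term on the second basis set comes a -50.2 kcal/mol reaction energy in electronic energy between the reactant and the product, each at its lowest located minimum at B3LYP-D3(BJ)/6-31G(d)//B3LYP-D3(BJ)/def2-SVP in the gas phase. The remaining functional gives a -55.2 kcal/mol reaction energy in electronic energy between the reactant and the product, each at its lowest located minimum at ωB97X-D/6-311+G(d,p)//B3LYP-D3(BJ)/def2-SVP in the gas phase.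

How much of the barrier belongs to the dispersion term at the level of the geometry? At B3LYP-D3(BJ)/def2-SVP, in electronic energy, the D3(BJ) dispersion term lowers the barrier, counted from the reactant at its lowest located minimum, by 1.8 kcal/mol.

What, finally, is the shift of the barrier against the level of the geometry? With the dispersion term kept and the basis set changed, from B3LYP-D3(BJ)/def2-SVP to B3LYP-D3(BJ)/6-31G(d)//B3LYP-D3(BJ)/def2-SVP the barrier, counted from the reactant at its lowest located minimum, falls by 2.8 kcal/mol; both barriers are in electronic energy in the gas phase. For the last level, from B3LYP-D3(BJ)/def2-SVP to ωB97X-D/6-311+G(d,p)//B3LYP-D3(BJ)/def2-SVP the barrier, counted from the reactant at its lowest located minimum, falls by 2.1 kcal/mol; both barriers are in electronic energy in the gas phase.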